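`C/[CH:6]=[CH:9]/C(=[OH+])[C:2](Cl)=[CH2:8]`

C8-C6 is the bond to make, and C8-C2 and C9-C6 are the double bonds to give up, in `C/[CH:6]=[CH:9]/C(=[OH+])[C:2](Cl)=[CH2:8]>>C[C@@H:6]1[CH2:8][C+:2](Cl)C(O)=[CH:9]1`. The step drawn here, read from left to right, is a Nazarov cyclisation.

The reactant is a protonated ketone. Its central carbon is double-bonded to an oxygen that carries one hydrogen and, as drawn, the positive charge, and an alkenyl arm stands on each side of that carbon. One arm starts at C9, which bears one hydrogen and is double-bonded to C6. C6 bears one hydrogen and the methyl group, and the drawing puts the methyl group and the ketone carbon on opposite sides of that double bond. The other arm starts at C2, which bears the chlorine atom and is double-bonded to C8, a methylene end with two hydrogens. The end carbons of the two arms are therefore C6 and C8, and these are the two atoms that have to be joined.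

C8-C6 forms. C8-C2 drops to a single bond, and C9-C6 drops to a single bond. No bond is marked as breaking outright, and no hydrogen changes its atom: each carbon in the drawing keeps the hydrogens it had.

The product holds a new five-membered carbon ring. The former ketone carbon now bears a hydroxyl group and a double bond to C9, C2 bears the chlorine atom and the positive charge as drawn, and C6 is drawn as a stereocentre with one defined configuration.

On geometries from B3LYP-D3(BJ)/def2-SVP throughout: electronic energies in the gas phase, with barriers from the reactant at its lowest located minimum. This step's barrier is 20.1 kcal/mol at M06-2X/def2-TZVP and 19.9 kcal/mol at ωB97M-V/def2-TZVP: it moves by -0.2 kcal/mol. Of its class 130 steps are computed alike: for them that move has a median of -0.7 kcal/mol, and eight of ten lie between -1.4 kcal/mol and -0.2 kcal/mol: this step lies at the upper edge of that span. In eight of ten or more of these steps the class's median, added to the barrier at M06-2X/def2-TZVP, gave the barrier at ωB97M-V/def2-TZVP to within 0.7 kcal/mol: on a next step of the class computed alike allow for that much. For this step too the sum came within the allowance: 19.4 kcal/mol, 0.5 kcal/mol from its barrier at ωB97M-V/def2-TZVP; without the median added the miss is 0.2 kcal/mol; this step is one of the 130 steps counted.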